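Student: What happens along the path when these two molecules react, and how do I read it from the drawing?

Tutor: Let us take it patiently, and start with the drawing itself: `[CH:7]#[N+:9][CH2-:6].CO[C@H](C)[CH:3]=[O:1]>>CO[C@H](C)[C@H:3]1[CH:7]=[N:9][CH2:6][O:1]1`. On the left stands `[CH:7]#[N+:9][CH2-:6]`. Its three heavy atoms sit in a row: C7 carries one hydrogen and a triple bond to N9, N9 bears the positive charge, and C6 is a methylene end with the negative charge. Beside it stands `CO[C@H](C)[CH:3]=[O:1]`. There C3 is the carbonyl carbon, with one hydrogen and a double bond to O1. The carbon next to C3 is a stereocentre carrying a methoxy group and a methyl group.

Now look at the right side, `CO[C@H](C)[C@H:3]1[CH:7]=[N:9][CH2:6][O:1]1`. That molecule holds a five-membered ring with one oxygen and one nitrogen in it. Reading round the ring, C3 is bonded to C7, C7 to N9, N9 to C6, C6 to O1, and O1 back to C3. Two bonds form, C7-C3 and C6-O1, while C3-O1 drops to a single bond and C7-N9 drops from a triple to a double bond.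

The step drawn here, read from left to right, is a 1,3-dipolar cycloaddition of a nitrile ylide to a carbonyl group.

Two conventions come next. Energies are given in electronic energy at B3LYP-D3(BJ)/def2-SVP in the gas phase, unless something else is named, and a barrier is counted from the complex of the two partners. Also, by bond order is meant the Wiberg bond order in the IAO basis. The path has a single stage.

Let us walk along it from the reactant end. Where does the transition state lie? The transition state lies at 30% of the stretch of the path in which the bonds change. Look at C7 and C3 there, and at C6 and O1, in the computed path: 30% into the stretch of the path in which the bonds change, the electronic energy at B3LYP-D3(BJ)/def2-SVP in the gas phase stands at 2.3 kcal/mol above the complex of the two partners; C7-C3 is 2.08 Å long (bond order 0.37), C6-O1 is 2.55 Å long (0.14).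

How high is the barrier? The calculation gives a 2.3 kcal/mol barrier in electronic energy above the complex of the two partners at B3LYP-D3(BJ)/def2-SVP in the gas phase. Beside it stands a 3.2 kcal/mol barrier in electronic energy above the complex of the two partners at ωB97M-V/def2-TZVP//B3LYP-D3(BJ)/def2-SVP in the gas phase.

Which of the two new bonds has come further at the transition state? At the transition state, C6-O1 is less advanced than C7-C3. How far along are C7-C3 and C6-O1, counted by their bond orders? The two forming bonds have made 24% of their change in bond order at the transition state, on average: by that measure (under 40% early, over 60% late) it is early; where it lies on the way, in per cent of the stretch, is another measure.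

Do the two bonds change together or one after the other? Along the path C7-C3 changes before C6-O1. Bond by bond, C7-C3 is half changed at 40% of the stretch of the path in which the bonds change, and C6-O1 is half changed at 64% of that stretch.

Next, turn to C6 and O1, with C7 and C3 beside them: 75% into the stretch of the path in which the bonds change, the electronic energy at B3LYP-D3(BJ)/def2-SVP in the gas phase stands at 20.2 kcal/mol below the complex of the two partners; C7-C3 is 1.55 Å long (bond order 0.93), C6-O1 is 2.02 Å long (0.60).

The point at 75% of that stretch is not the path's end: its energy stands 31.5 kcal/mol above the minimum at the product end of the path. The computed step has a reaction energy in electronic energy between the minima at the two ends of the path at B3LYP-D3(BJ)/def2-SVP in the gas phase that comes to -51.7 kcal/mol. On the same geometries the more reliable ωB97M-V/def2-TZVP gives this step a reaction energy of -58.7 kcal/mol.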